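`CC(C)(C)c1ccc([C:5](=[O:7])[SiH3:1])cc1`

Note to self: one saddle point, several numbers that all get called the barrier; keep them apart. Start with the drawing. C5 is the carbonyl carbon, double-bonded to O7. Two groups sit on it: a benzene ring with a tert-butyl group in the para position, and the silyl group, whose Si1 carries three hydrogens. O7 has no other neighbour.

The step as drawn: `CC(C)(C)c1ccc([C:5](=[O:7])[SiH3:1])cc1>>CC(C)(C)c1ccc([C:5][O:7][SiH3:1])cc1`. The step drawn here, read from left to right, is a 1,2-shift of silicon from carbon to oxygen in an acylsilane. Reading across the arrow, Si1-O7 forms, Si1-C5 breaks, and C5-O7 drops to a single bond. C5 ends up with two bonds, one to the ring and one to O7, and Si1 keeps its three hydrogens.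

Open questions for this step. How high is the saddle point above the reactant? How does that figure move as I go from bare electronic energy through zero-point energy and enthalpy to free energy? What do the treatment of low modes and the standard state do to it? And where does the step end up in energy?

Read every energy as electronic energy at ωB97M-V/def2-TZVP on geometries from B3LYP-D3(BJ)/def2-SVP in the gas phase unless the sentence names something else, and every barrier as measured from the reactant at its lowest located minimum. Start from the bare electronic energy: the calculation gives a 27.9 kcal/mol barrier in electronic energy above the reactant at its lowest located minimum at ωB97M-V/def2-TZVP//B3LYP-D3(BJ)/def2-SVP in the gas phase. Next term. Zero-point energy is the vibrational energy that a molecule keeps even in its lowest vibrational state. With that term counted in, the step has a 27.6 kcal/mol barrier in electronic energy with zero-point energy above the reactant at its lowest located minimum at ωB97M-V/def2-TZVP//B3LYP-D3(BJ)/def2-SVP in the gas phase. Enthalpy is the next kind along, and here the step shows a 27.1 kcal/mol barrier in enthalpy above the reactant at its lowest located minimum at ωB97M-V/def2-TZVP//B3LYP-D3(BJ)/def2-SVP in the gas phase. Moving on to free energy, the harmonic treatment of the vibrations brings a 28.5 kcal/mol barrier in free energy (harmonic, 1 atm) above the reactant at its lowest located minimum at ωB97M-V/def2-TZVP//B3LYP-D3(BJ)/def2-SVP in the gas phase. Switching the standard state while keeping that treatment, I note a 28.5 kcal/mol barrier in free energy (harmonic, 1 M) above the reactant at its lowest located minimum at ωB97M-V/def2-TZVP//B3LYP-D3(BJ)/def2-SVP in the gas phase. Now the low modes: handled after Grimme, they give a 28.1 kcal/mol barrier in free energy (low modes after Grimme, 1 atm) above the reactant at its lowest located minimum at ωB97M-V/def2-TZVP//B3LYP-D3(BJ)/def2-SVP in the gas phase. With that treatment at the other standard state, the saddle point sits at a 28.1 kcal/mol barrier in free energy (low modes after Grimme, 1 M) above the reactant at its lowest located minimum at ωB97M-V/def2-TZVP//B3LYP-D3(BJ)/def2-SVP in the gas phase.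

Last, the end of the path. The step has a reaction energy in electronic energy between the minima at the two ends of the path at ωB97M-V/def2-TZVP//B3LYP-D3(BJ)/def2-SVP in the gas phase that comes to 26.1 kcal/mol. The step shows a reaction energy in electronic energy between the minima at the two ends of the path at B3LYP-D3(BJ)/def2-SVP in the gas phase that comes to 32.8 kcal/mol.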